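A: Start with the bonds. In `C=[C:2]1[C:8](=O)[C:9](C)(C)[C:7]1(C)C` C9-C8 breaks and C7-C2 breaks. These are two opposite sides of the ring as drawn.

B: And the other two sides of that ring?

A: C9-C7 rises to a double bond, and C8-C2 rises to a double bond. The molecule comes apart into `C[C:9](C)=[C:7](C)C` and `C=[C:2]=[C:8]=O`.

B: Where do the substituents end up?

A: C9 and C7 each carry two methyl groups and keep them. C2 keeps its methylene group outside the ring, and C8 keeps its oxygen.

B: What do the reacting atoms look like at the saddle point?

A: There C2, C8, C9 and C7 form a ring of four atoms. The saddle point and the minima on both sides were optimised at B3LYP-D3(BJ)/def2-SVP. The other levels are single points on those structures.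

B: Then my questions are these. What does the dispersion term do to the barrier? What does a change of level do to it? How high is the barrier in each case?

A: A convention comes before any of that: energies are given in electronic energy at B3LYP-D3(BJ)/def2-SVP in the gas phase, unless something else is named, and a barrier is counted from the minimum at the reactant end of the path.

B: Good. The dispersion term, then.

A: For this saddle point, at B3LYP-D3(BJ)/def2-SVP, in electronic energy, the D3(BJ) dispersion term moves the barrier, counted from the minimum at the reactant end of the path, by 0.6 kcal/mol, which counts as about the same.

B: And the remaining level?

A: In the calculation, set against B3LYP-D3(BJ)/def2-SVP, ωB97M-V/def2-TZVP//B3LYP-D3(BJ)/def2-SVP raises the barrier, counted from the minimum at the reactant end of the path, by 4.9 kcal/mol, both in electronic energy in the gas phase.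

B: Now the barriers themselves, in the same order of levels.

A: For the splitting of the ring, keeping the structures of the saddle point and of the minima on both sides as B3LYP-D3(BJ)/def2-SVP gave them, the barrier in electronic energy above the minimum at the reactant end of the path in the gas phase is 55.1 kcal/mol at B3LYP-D3(BJ)/def2-SVP, 55.7 kcal/mol at B3LYP/def2-SVP and 60.0 kcal/mol at ωB97M-V/def2-TZVP.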